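Student: How high is the barrier when `NC(N)C(N)N` hands two hydrogens to `C#CC`, and how well can one tell from the drawings alone?

Tutor: Let us begin with what the forecaster could see. It had the drawn structures, the list of bonds that change, and the kind of calculation that was to be judged against. It saw no number from that calculation. The labelled reaction is `C[C:8]#[CH:9].N[CH:1](N)[CH:3](N)N>>N[C:1](N)=[C:3](N)N.C[CH:8]=[CH2:9]`. In the reactant `N[CH:1](N)[CH:3](N)N`, C1 and C3 are neighbours; each bears two amino groups and one hydrogen, H1 on C1 and H3 on C3. In `C[C:8]#[CH:9]`, C8 carries the methyl group and C9 is the terminal carbon of the triple bond. Comparing the two sides, C8-H3 forms and C9-H1 forms, while H3-C3 breaks and H1-C1 breaks. C3-C1 rises to a double bond, giving `NC(N)=C(N)N`, and the triple bond of the other partner becomes the double bond of `C=CC`. At the transition state the reacting atoms form a ring of six atoms.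

Now the reasoning from the structures. The forecaster reasoned from the unsubstituted parent case and expected a barrier below that one. It argued that the lone pairs of the four amino groups should weaken the bonds from C1 and C3 to their hydrogens, and that they should steady positive charge on these two carbons. The forecaster thought the migrating hydrogens would take on hydride character. On the two breaking bonds, it reasoned that a hydride-like transfer would favour leaving negative charge on the less substituted carbon, C9. The forecaster therefore expected H3-C3 to be somewhat more stretched than H1-C1, and it expected the difference to be small. On the look of the transition state, the forecaster reasoned that the step should release energy, so that the saddle point should lie toward the reactant side. It guessed an early transition state.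

The saddle point and the energies are the RGD1 data set's: electronic energies at B3LYP-D3/TZVP in the gas phase, each side as the set optimised it, each molecule on its own. The set assigned the saddle point to this reaction with a trained classifier and reports no path followed from it at a DFT level. Bond orders (Wiberg, IAO basis) and IAO charges are ours, at B3LYP-D3(BJ)/def2-SVP on the set's geometries.

Take the geometry of the six-membered ring before any energy. For the bond from C3 to its hydrogen, the optimised saddle point has H3-C3 measuring 1.29 Å at the transition state. On that length, the forecast of 1.33 Å for H3-C3 came out 0.04 Å too long, which counts as a hit. Its counterpart on the neighbouring carbon shows H1-C1 measuring 1.35 Å. Here the forecast of 1.27 Å for H1-C1 came out 0.08 Å too short, which counts as a hit. Setting the two breaking bonds side by side, H3-C3 at the transition state, 1.29 Å, is shorter than H1-C1, 1.35 Å. So the forecast that H3-C3 would be the more stretched of the two does not hold. On the propyne side, C9-H1 at the transition state, 1.37 Å, is shorter than C8-H3, 1.47 Å.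

The bond orders tell how much of each change has been made in this one picture. For the pair at H3: H3-C3 has made 40% of its change in bond order at the transition state, and C8-H3 has made 39% of its change in bond order. For the pair at H1: H1-C1 has made 49% of its change in bond order, and C9-H1 has made 48% of its change in bond order. Across the four, the four forming and breaking bonds have made 44% of their change in bond order on average. The two carbon-carbon bonds of the ring show a bond order of 1.14 for C3-C1 and a bond order of 2.30 for C8-C9. As one figure for the evenness of the changes, the calculation gives a synchronicity of 0.93 at the transition state. As to where the saddle point lies between the two sides: the blind forecast that the transition state would be early does not hold: the saddle point is central.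

That leaves your question about the energies. Between the two sides, the data set has a reaction energy of -20.0 kcal/mol. For the back reaction there is a 64.9 kcal/mol reverse barrier above the separate products. In the forward direction the computed saddle point means a 44.9 kcal/mol barrier above the separate reactants. Against that figure, the blind forecast of 36.0 kcal/mol for the barrier came out 8.9 kcal/mol too low.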